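How much does the barrier of this step depend on the level of theory?

Let us take it patiently, starting from the drawing: `C/[CH:7]=[CH:8]/[CH:3]=[CH:4]/C=O.FC[CH:6]=[O:5]>>C[C@@H:7]1[CH:8]=[CH:3][C@H:4](C=O)[C@H:6](CF)[O:5]1`. In the chain, C4 carries the aldehyde group and C7 carries a methyl group, while C3 and C8 lie between them. In the second molecule, C6 is the carbonyl carbon, double-bonded to O5 and bearing a fluoromethyl group. Two bonds form, C4-C6 and C7-O5. C3-C8 rises to a double bond, C4-C3 and C8-C7 each drop to a single bond, and C6-O5 drops to a single bond.

The step drawn here, read from left to right, is a hetero-Diels-Alder reaction of a diene with a heterodienophile.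

At the saddle point the reacting atoms form a ring of six atoms, and the structure is endo, with the aldehyde group on C4 turned s-trans to the C4-C3 double bond. The saddle point and the minima on both sides were optimised at B3LYP-D3(BJ)/def2-SVP, and every other level here is a single point on those geometries. So how high is the barrier at the level of the geometry, and what does each other level give for this saddle point?

Here the level is B3LYP-D3(BJ)/def2-SVP in the gas phase, energies are told in electronic energy and a barrier is measured from the separated molecules, save where something else is named. The calculation finds a 14.5 kcal/mol barrier in electronic energy above the separated molecules at B3LYP-D3(BJ)/def2-SVP in the gas phase. The single points begin with a 23.5 kcal/mol barrier in electronic energy above the separated molecules at B3LYP/def2-SVP//B3LYP-D3(BJ)/def2-SVP in the gas phase. Next comes a 14.7 kcal/mol barrier in electronic energy above the separated molecules at B3LYP-D3(BJ)/6-31G(d)//B3LYP-D3(BJ)/def2-SVP in the gas phase. After that stands a 12.4 kcal/mol barrier in electronic energy above the separated molecules at PBE0-D3(BJ)/def2-SVP//B3LYP-D3(BJ)/def2-SVP in the gas phase. The last single point yields a 21.1 kcal/mol barrier in electronic energy above the separated molecules at ωB97X-D/6-311+G(d,p)//B3LYP-D3(BJ)/def2-SVP in the gas phase.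

Now the reaction energies, taken in the same order. For the whole step, the computed value is a reaction energy that comes to -23.2 kcal/mol in electronic energy between the separate, relaxed molecules of the two sides at B3LYP-D3(BJ)/def2-SVP in the gas phase. The single points begin with a reaction energy that comes to -15.4 kcal/mol in electronic energy between the separate, relaxed molecules of the two sides at B3LYP/def2-SVP//B3LYP-D3(BJ)/def2-SVP in the gas phase. Next comes a reaction energy that comes to -22.6 kcal/mol in electronic energy between the separate, relaxed molecules of the two sides at B3LYP-D3(BJ)/6-31G(d)//B3LYP-D3(BJ)/def2-SVP in the gas phase. After that stands a reaction energy that comes to -31.4 kcal/mol in electronic energy between the separate, relaxed molecules of the two sides at PBE0-D3(BJ)/def2-SVP//B3LYP-D3(BJ)/def2-SVP in the gas phase. The last single point yields a reaction energy that comes to -22.8 kcal/mol in electronic energy between the separate, relaxed molecules of the two sides at ωB97X-D/6-311+G(d,p)//B3LYP-D3(BJ)/def2-SVP in the gas phase.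

Back to the barrier: how far does each single point lie from the value at the level of the geometry?

Going from B3LYP-D3(BJ)/def2-SVP to B3LYP/def2-SVP//B3LYP-D3(BJ)/def2-SVP, in electronic energy in the gas phase, raises the barrier, counted from the separated molecules, by 9.0 kcal/mol. Going from B3LYP-D3(BJ)/def2-SVP to B3LYP-D3(BJ)/6-31G(d)//B3LYP-D3(BJ)/def2-SVP, in electronic energy in the gas phase, moves the barrier, counted from the separated molecules, by 0.2 kcal/mol: the two values count as about the same. Going from B3LYP-D3(BJ)/def2-SVP to PBE0-D3(BJ)/def2-SVP//B3LYP-D3(BJ)/def2-SVP, in electronic energy in the gas phase, lowers the barrier, counted from the separated molecules, by 2.1 kcal/mol. Going from B3LYP-D3(BJ)/def2-SVP to ωB97X-D/6-311+G(d,p)//B3LYP-D3(BJ)/def2-SVP, in electronic energy in the gas phase, raises the barrier, counted from the separated molecules, by 6.6 kcal/mol.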